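Read from the drawing, `C=[CH:9]/[N:2]=[C:4](/N)[NH:1]N>>N[C:4]#[N:2].C=[CH:9][NH:1]N` has three bonds that form or break: N1-C9 forms, while C9-N2 breaks and N1-C4 breaks. The single reactant is an amidine-type carbon that carries an amino group, a hydrazinyl group and, through its doubly bonded nitrogen, a vinyl group. The vinyl group leaves the imine nitrogen and is taken up by the inner nitrogen of the hydrazinyl group. One fragment is then a cyano group bearing the amino group, the other a vinyl group on the hydrazine unit. The reacting atoms form a ring of four atoms at the transition state. For the two fragment molecules, the product end of the path is one complex in which the product molecules lie side by side.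

Reactant end of the path, transition state, product end: in that order, the labelled atoms' IAO charges, at B3LYP-D3(BJ)/def2-SVP, in e: C9 -0.03, 0.04, -0.05; N2 -0.39, -0.45, -0.31; C4 0.34, 0.26, 0.20; N1 -0.27, -0.06, -0.24.

N1 is the inner nitrogen of the hydrazinyl group: it bears one hydrogen, is bonded to the terminal amino nitrogen of that group, and is attached to the central carbon C4 in the reactant as drawn. For this nitrogen the calculation finds that of the three places it is at the transition state that N1 is most positive: 0.21 e beyond the reactant end of the path, 0.18 e beyond the product end. In the drawn product the same nitrogen keeps its hydrogen and its amino neighbour and is attached to the vinyl carbon C9.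

In the order given above, the bonds that change have these Wiberg orders (IAO basis, at B3LYP-D3(BJ)/def2-SVP): N1-C9 0.00, 0.75, 1.11; C9-N2 1.14, 0.49, 0.00; N1-C4 1.12, 0.83, 0.00; C4-N2 1.59, 1.94, 2.75.

N1-C9 joins the hydrazinyl nitrogen to the substituted carbon of the vinyl group, the carbon that is held by the imine nitrogen in the reactant; N1-C4 is the link between the hydrazinyl group and the central carbon. In the calculation, among the bonds that form or break the one furthest along at the transition state is N1-C9, which forms, at 68% of its change in bond order; the one least far along is N1-C4, which breaks, at 26%. The inner nitrogen of the hydrazinyl group is an end atom of each of these two bonds: N1-C9 and N1-C4 meet at N1. The bond C4-N2, drawn double in the reactant and triple in the cyano group of the product, is the fourth side of the ring of reacting atoms, and what is shown for it is its row of orders alone. For the passage of the vinyl group from one nitrogen to the other through this ring, the calculation gives a 78.1 kcal/mol barrier in electronic energy above the minimum at the reactant end of the path at ωB97M-V/def2-TZVP//B3LYP-D3(BJ)/def2-SVP in the gas phase.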